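Question: for the rearrangement `C1CC1/[CH:7]=[CH:6]\[CH2:4][O:3][CH:5]=[CH2:2]>>C1CC1[C@@H:7]([CH2:2][CH:5]=[O:3])[CH:6]=[CH2:4]`, follow the path from reactant to product and say where the transition state lies, in what order the two sigma bonds change, and how high the barrier is.

Answer. Start at the reactant end, with every bond as drawn in `C1CC1/[CH:7]=[CH:6]\[CH2:4][O:3][CH:5]=[CH2:2]`. An oxygen atom, O3, links two unsaturated pieces. On one side it carries a vinyl group, C5 and the terminal methylene C2. On the other side it is bonded to the methylene C4, which continues through C6 to C7, and C7 bears a cyclopropyl ring of three carbon atoms. The product `C1CC1[C@@H:7]([CH2:2][CH:5]=[O:3])[CH:6]=[CH2:4]` has an aldehyde at C5 and O3, a terminal vinyl group at C6 and C4, and a new stereocentre at C7, which still bears the cyclopropyl ring.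

Comparing the two drawings gives the list of changes. C2-C7 forms. O3-C4 breaks. C5-O3 rises to a double bond, and so does C4-C6. C2-C5 drops to a single bond, and so does C6-C7. The cyclopropyl ring is the same in both drawings. The reacting atoms are C2, C5, O3, C4, C6 and C7, and at the transition state they form a ring of six atoms with a boat shape.

Three things are open. Do O3-C4 and C2-C7 change at one time or one after the other? Where on the path does the transition state lie? How high is the barrier?

Two conventions are needed for what follows. On the electronic side, charges are IAO charges and bond orders are Wiberg bond orders in the IAO basis. On the energy side, unless something else is named, an energy here is an electronic energy at B3LYP-D3(BJ)/def2-SVP in the gas phase, and a barrier is counted from the minimum at the reactant end of the path.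

Now move along the path and look at the two sigma bonds, the one at oxygen and the one between the two carbon ends. In the calculation, 26% into the stretch of the path in which the bonds change, the electronic energy at B3LYP-D3(BJ)/def2-SVP in the gas phase stands at 30.0 kcal/mol above the minimum at the reactant end of the path; C2-C7 is 2.63 Å long (bond order 0.13), O3-C4 is 1.87 Å long (0.54).

The next thing to locate is the top of the profile. The computed path shows that the transition state lies at 41% of the stretch of the path in which the bonds change. At that point the profile has a barrier of 32.4 kcal/mol in electronic energy above the minimum at the reactant end of the path at B3LYP-D3(BJ)/def2-SVP in the gas phase. A single-point energy on the same geometries yields a barrier of 38.6 kcal/mol in electronic energy above the minimum at the reactant end of the path at ωB97M-V/def2-TZVP//B3LYP-D3(BJ)/def2-SVP in the gas phase.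

Beyond the top, the same two distances are again what to look at, on the product side of the path. There, 76% into the stretch of the path in which the bonds change, the electronic energy at B3LYP-D3(BJ)/def2-SVP in the gas phase stands at 19.4 kcal/mol above the minimum at the reactant end of the path; C2-C7 is 2.02 Å long (bond order 0.70), O3-C4 is 2.39 Å long (0.06).

What remains is the question of sequence, which the bond orders followed over the whole path settle. As for the two sigma bonds, along the path O3-C4 changes before C2-C7.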